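Student: Which bonds does this step have to make, and how high is the climb to its transition state?

Tutor: Begin with the drawing, `COC(=O)[C:2](C#N)=[N+:9]=[N-:7].c1coc([C:5]#[N:8])n1>>COC(=O)[C@:2]1(C#N)[N:9]=[N:7][N:8]=[C:5]1c1ncco1`. As drawn, from left to right, this step is a 1,3-dipolar cycloaddition of a diazo compound to a cyano group. Partner A is `COC(=O)[C:2](C#N)=[N+:9]=[N-:7]`, which bears C2, N7 and N9, and partner B is `[N:8]#[C:5]c1ncco1`, which bears C5 and N8.

Read the labels slowly. C2 carries an ester group and a cyano group and is double-bonded to N9, and N9 is joined to the terminal nitrogen N7. The drawing puts a formal positive charge on N9 and a formal negative charge on N7. C5 is attached to a five-membered ring and is triple-bonded to N8. In the product, C2 keeps its ester and cyano groups, and the atoms C2, N9, N7, N8 and C5 make a new five-membered ring. Two bonds form: C2-C5 and N7-N8. N9 stands between C2 and N7 and takes no new bond. C2-N9 drops to a single bond. C5-N8 is drawn triple on the left and double on the right.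

Now for the saddle point. How long are the two new contacts there, and how far has each come? The optimised structure shows lengths of 1.97 Å for C2-C5 and 2.12 Å for N7-N8 at the transition state. For scale, the path gives C2-C5 at 1.51 Å at the product end of the path and N7-N8 at 1.44 Å. Bond orders are Wiberg bond orders in the IAO basis and charges are IAO charges, at B3LYP-D3(BJ)/def2-SVP. In those terms, C2-C5 has made 47% of its change in bond order at the transition state, and N7-N8 has made 34% of its change in bond order. The two forming bonds have made 41% of their change in bond order on average. This is a central transition state. Along the path the bonds change in one stage.

Which motion carries the atoms across the saddle point? The structure has a single imaginary frequency of 476i cm-1, and of the stretching of the two forming bonds in the imaginary mode, C2-C5 makes up 77%.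

What about the bonds of the two starting molecules that are already in place? At the same point the calculation has a C2-N9 bond order of 1.09 at the transition state, a C5-N8 bond order of 2.36 and an N9-N7 bond order of 2.37.

Which partner hands charge to the other on the way up? Here partner A has given up 0.13 e of charge at the transition state, and partner B has taken up 0.13 e of charge at the transition state.

Now to your second question, the height of the climb. The level is ωB97M-V/def2-TZVP//B3LYP-D3(BJ)/def2-SVP in the gas phase, the energies are given in electronic energy and a barrier is counted from the separated molecules, unless something else is named. The calculation gives a 25.7 kcal/mol barrier above the separated molecules, in electronic energy at ωB97M-V/def2-TZVP//B3LYP-D3(BJ)/def2-SVP in the gas phase.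

What does it cost to bend each partner into shape? The electronic distortion energy of partner B at B3LYP-D3(BJ)/def2-SVP in the gas phase, 14.1 kcal/mol, is smaller than that of partner A, 31.4 kcal/mol. The same geometry has an electronic interaction energy of -23.4 kcal/mol between the two distorted partners at the transition state at B3LYP-D3(BJ)/def2-SVP in the gas phase.

Does a surrounding continuum change the climb? Going from the gas phase to the SMD (solvation model based on density) continuum model of acetonitrile at B3LYP-D3(BJ)/def2-SVP, in electronic energy, raises the barrier, counted from the separated molecules, by 1.9 kcal/mol.

And where does the step end, once the ring is closed? The path finishes with a reaction energy of -3.4 kcal/mol between the separate, relaxed molecules of the two sides, in electronic energy at ωB97M-V/def2-TZVP//B3LYP-D3(BJ)/def2-SVP in the gas phase.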